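Start with what the forecaster had in hand, and what it lacked. It had the two drawn structures, the list of bonds that change, and the method to be used. It had no energy, no distance, no bond order. You are in the same position for the next few minutes, so look at the reactant with me: `C/[C:3](N)=[CH:8]/C[N:5]=[C:2]=O`. One end carries a carbon-carbon double bond, C3-C8, with a methyl group and an amino group both on C3. The other end is an isocyanate, whose nitrogen N5 is joined to C8 through a single methylene group.

What has to happen? Look at the product, `C[C@@:3]1(N)[C:2](=O)[N:5]2C[C@@H:8]21`. C3-C2 forms, and C8-N5 forms. C3-C8 drops to a single bond, and N5-C2 drops to a single bond. The four atoms C3, C2, N5 and C8 make a ring of four atoms, and the reacting atoms make that same ring of four at the transition state. Now count again around the methylene group. C8, the methylene carbon and N5 are three atoms, so the new bond between C8 and N5 closes a three-membered ring as well. The product has two small rings that share one edge.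

How did the forecaster reason from there? The forecaster argued that the tether imposes an orientation in which the polarities of the two partners are mismatched. In its view the carbon of an enamine remote from nitrogen would normally seek the central carbon of the isocyanate, whereas here that carbon would have to bond to nitrogen. The forecaster concluded that the amino group on C3 could not give its usual help to a developing positive charge. It expected the closing three-membered ring to cost further energy, so the barrier should stand above that of an ordinary isocyanate cycloaddition. The forecaster thought the step would probably run against the energy gradient, and it inferred that the transition state should look like the product. It expected both new bonds to be far along there, with the tethered contact expected to be the shorter of the two.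

Now turn to the calculation, beginning with geometry. Where do the two closing distances stand at the saddle point? For the carbon-carbon contact the calculation gives C3-C2 at 1.76 Å at the transition state. On that distance: the forecast of 1.95 Å for C3-C2 came out 0.19 Å too long. For the contact between carbon and nitrogen the calculation gives C8-N5 at 2.05 Å. On that distance: the forecast of 1.90 Å for C8-N5 came out 0.15 Å too short, which counts as a hit. But the forecast that this tethered contact would be the shorter of the two does not hold: it is the longer.

Distances are one measure; how far has each bond come electronically? A word on terms: by bond order is meant the Wiberg bond order in the IAO basis, by charge the IAO charge, at B3LYP-D3(BJ)/def2-SVP. By that measure, C3-C2 has covered 65% of the way to its product bond order at the transition state, while C8-N5 has covered 33% of the way to its product bond order. The two are compared directly: the bond order of C8-N5 at the transition state, 0.31, is smaller than that of C3-C2, 0.58. The motion across the saddle point, with a single imaginary frequency of 617i cm-1, has its own distribution: of the stretching of the two forming bonds in the imaginary mode, C3-C2 makes up 77%. The calculation also gives an average, namely that on average the two forming bonds stand at 49% of their change in bond order at the transition state. On the position of the saddle point: the blind forecast that the transition state would be late does not hold: the transition state is central.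

You have the shape; what about the height? One convention before any energy: what follows is electronic energy at ωB97M-V/def2-TZVP on geometries from B3LYP-D3(BJ)/def2-SVP in the gas phase wherever nothing else is named, with each barrier counted from the minimum at the reactant end of the path. Between the two ends the calculation gives a reaction energy of 33.1 kcal/mol in electronic energy between the minima at the two ends of the path at ωB97M-V/def2-TZVP//B3LYP-D3(BJ)/def2-SVP in the gas phase. And the climb to the saddle point? The calculation gives a 59.5 kcal/mol barrier in electronic energy above the minimum at the reactant end of the path at ωB97M-V/def2-TZVP//B3LYP-D3(BJ)/def2-SVP in the gas phase. On the height: the blind forecast of 40.0 kcal/mol for the barrier in electronic energy above the minimum at the reactant end of the path at ωB97M-V/def2-TZVP//B3LYP-D3(BJ)/def2-SVP in the gas phase came out 19.5 kcal/mol too low.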